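`CO[C:7](=[CH2:9])[CH2:3][CH2:5][C:4](c1ccccc1)=[CH2:1]`

Bonds to make and break first, for my notes: C9-C1 has to form and C3-C5 has to break in `CO[C:7](=[CH2:9])[CH2:3][CH2:5][C:4](c1ccccc1)=[CH2:1]>>CO[C:7]([CH2:9][CH2:1][C:4](c1ccccc1)=[CH2:5])=[CH2:3]`. As drawn, from left to right, this step is a Cope rearrangement. The molecules on the two sides of this step are the same, though atoms have changed places: the step is degenerate. The reactant is an open-chain diene, and the six reacting carbons run along the chain as C9, C7, C3, C5, C4, C1. C9 and C1 are the methylene ends of the two carbon-carbon double bonds, C9-C7 and C4-C1. C3 and C5 are the two methylene groups in the middle, joined by the single bond C3-C5. C7 carries a methoxy group and C4 carries a phenyl group, each on the inner carbon of its double bond. At the saddle point the six reacting atoms form a ring, a chair. C9-C7 drops to a single bond, and so does C4-C1. C7-C3 rises to a double bond, and C5-C4 rises to a double bond. What is new in the product: C9 and C1 are now chain methylene groups linked by the new bond, while C3 and C5 are methylene ends, on C7 with its methoxy group and C4 with its phenyl group. In this class one molecule passes through the saddle point; its barriers here are measured from the reactant at its lowest located minimum, at B3LYP-D3(BJ)/def2-SVP, gas phase, on that level's own geometries and harmonic frequencies. The zero-point energy is the vibrational energy left at absolute zero; the saddle point's share less the starting point's is added to the electronic barrier. For this step the calculation gives 32.6 kcal/mol in electronic energy and 32.3 kcal/mol with zero-point energy: its correction is -0.3 kcal/mol. Over 506 counted steps of the class: a median correction of -1.1 kcal/mol, -1.5 kcal/mol to -0.5 kcal/mol for four in five; this step's correction lies over that range. On a further step of the class take 1.1 kcal/mol off the electronic barrier and keep a margin of 0.6 kcal/mol: that held in at least four of five counted steps. The rule's answer for this step is 31.5 kcal/mol, the calculated barrier 32.3 kcal/mol; they part by 0.8 kcal/mol: outside the margin.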